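As drawn in `COC(=O)[C@@:11]12[N:6]=[N:1][C@@H:5]([N:3]=[N:4]1)[C:10](C)=[C:8]2SC>>COC(=O)[c:11]1[n:6][n:1][cH:5][c:10](C)[c:8]1SC.[N:3]#[N:4]`, the carbon C11 carries the methyl ester group and the carbon C5 carries a hydrogen; beside C11 stands C8 with its methylthio group, and beside C5 stands C10 with its methyl group. As drawn, from left to right, this step is a retro-Diels-Alder loss of dinitrogen from the bicyclic adduct of an azine and an alkyne. In the reactant, C11 and C5 are the two bridgeheads of the bicycle, each bonded to four atoms. Three bridges join them, each of two atoms and each drawn with a double bond: N6 and N1, N4 and N3, C8 and C10. Any two of these bridges close a six-membered ring. The bridge of N4 and N3 is the one given up. C11-N4 breaks at one bridgehead and N3-C5 breaks at the other, and these are the two bonds that break in the drawing. N4 and N3 are then bonded to each other alone: N4-N3 rises to the triple bond of `N#N`. The other two bridges, with C11 and C5, form the new ring of `COC(=O)[c:11]1[n:6][n:1][cH:5][c:10](C)[c:8]1SC`, a six-membered ring with N1 and N6 as neighbours, drawn with ring bonds of one kind. C11-N6, C11-C8, C5-N1 and C5-C10, single in the reactant, gain double-bond character there; N1-N6 and C8-C10, double in the reactant, become ring bonds of that kind. C11 now bears the ester group as its one substituent outside the ring, and C5 its hydrogen, each of them bonded to three atoms. In this class one molecule passes through the saddle point; level, geometries and harmonic frequencies: B3LYP-D3(BJ)/def2-SVP; an ideal gas, 298.15 K, 1 atm; barriers count from the reactant at its lowest located minimum. From electronic to Gibbs free energy a barrier adds three changes: zero-point energy, thermal enthalpy, and entropy times minus the temperature. -0.9 kcal/mol: that is the correction of this step, whose barrier is 1.7 kcal/mol in electronic energy and 0.8 kcal/mol in free energy. The median of the corrections over 53 counted steps of this class is -0.8 kcal/mol; between -1.0 kcal/mol and -0.7 kcal/mol lie four of five; the step told here lies inside that range. Taking 0.8 kcal/mol off the electronic barrier of each of these steps gave the one in free energy to within 0.2 kcal/mol in at least four cases in five: the margin to keep. Checked on this step itself: 0.9 kcal/mol from the rule, 0.8 kcal/mol from the calculation, a distance of 0.1 kcal/mol, inside the margin.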